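Take the reaction as drawn, and you can read the groups at the reacting atoms straight off it: `N#CC[N:9]=[N+:7]=[N-:5].CC(=O)c1ccc([C:6]#[C:1]C)cc1>>CC(=O)c1ccc(-[c:6]2[n:5][n:7][n:9](CC#N)[c:1]2C)cc1`. The step drawn here, read from left to right, is a 1,3-dipolar cycloaddition of an azide to an alkyne. What sits on the azide? N9 bears a methylene group, and that methylene carries a cyano group. N7 is the central nitrogen, with a formal positive charge, and N5 is the end nitrogen, with a formal negative charge and no substituent. And what sits on the alkyne? C1 bears a methyl group. C6 bears a benzene ring, and at the para position of that ring, opposite C6, stands an acetyl group. You are looking at two different ends on each partner, which raises the question: which atom meets which? Two bonds form. N9-C1 joins the nitrogen with the methylene group to the carbon with the methyl group, and N5-C6 joins the end nitrogen to the carbon with the benzene ring. What becomes of the bonds already there? C1-C6, a triple bond in the alkyne, and N7-N5, a bond of the azide chain, are both bonds of the new ring in the product. And what is new there? A five-membered triazole ring of C6, N5, N7, N9 and C1, in which N9 bears the cyano-substituted methylene, C1 the methyl group and C6 the acetyl-substituted benzene ring. Both barriers are electronic energies in the gas phase, counted from the complex of the two partners, on geometries from B3LYP-D3(BJ)/def2-SVP. From M06-2X/def2-TZVP to ωB97M-V/def2-TZVP this step's barrier goes from 27.7 kcal/mol to 25.3 kcal/mol: by -2.4 kcal/mol. Among the 93 steps of its class computed alike the median move is -2.4 kcal/mol; between -2.8 kcal/mol and -1.9 kcal/mol lie eight of ten: this step lies inside that span. The class's median added to the barrier at M06-2X/def2-TZVP estimates the barrier at ωB97M-V/def2-TZVP for a next step computed alike, 0.5 kcal/mol being the allowance: it held in eight of ten or more of these steps. Before anything is added, this step's two barriers stand 2.4 kcal/mol apart; after the median is added the sum, 25.3 kcal/mol, stands 0.0 kcal/mol away, within the allowance. This step is one of the 93 steps counted.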